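How high is the barrier for the step `C[C@@H:1]1[C:6](C2CC2)=[CH:3][CH2:7][S:2]1(=O)=O>>C/[CH:1]=[C:6](\C1CC1)[CH:3]=[CH2:7].O=[S:2]=O`?

Start with the drawing and walk round the ring of the reactant, `C[C@@H:1]1[C:6](C2CC2)=[CH:3][CH2:7][S:2]1(=O)=O`, atom by atom. It is a five-membered ring of four carbons and one sulfur. S2 carries two doubly bonded oxygens and is joined in the ring to C1 and C7. C1 bears a methyl group and one hydrogen, which makes it a stereocentre. C7 is a plain methylene carbon with two hydrogens. C6, the neighbour of C1, bears the cyclopropyl ring, and C3, the neighbour of C7, bears one hydrogen. C6 and C3 share the one carbon-carbon double bond of the ring.

Now look across the arrow. The products are the open chain `[CH2:7]=[CH:3]/[C:6](=[CH:1]/C)C1CC1` and sulfur dioxide, `O=[S:2]=O`. In the reactant S2 holds two carbons and two oxygens, and in the product it holds the two oxygens alone, so C1-S2 and C7-S2 break. Those are the two bonds that break, and no atom gains a new neighbour. The four carbons stay joined as a chain, C1 to C6 to C3 to C7. C1-C6 rises to a double bond, C3-C7 rises to a double bond, and C6-C3 drops to a single bond. The double bond in the middle of the chain has given way to two double bonds at its ends, and a diene results. C1 is no longer a stereocentre, as it now carries its methyl group and hydrogen on a doubly bonded carbon. The cyclopropyl ring stays on C6 with its bonds as drawn, and C7 ends as a bare methylene end.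

So how high is the climb from this ring to these two fragments?

Each number in a solvent rests on single points at the gas-phase geometries, in electronic energy at B3LYP-D3(BJ)/def2-SVP, and is set against the gas phase; the barrier is counted from the minimum at the reactant end of the path; up to 0.5 kcal/mol counts as about the same. The calculation gives this step a barrier of 18.2 kcal/mol in the gas phase. For acetonitrile, the conductor-like model raises the barrier by 1.4 kcal/mol; SMD raises it by 1.4 kcal/mol. For toluene, the conductor-like model raises the barrier by 0.9 kcal/mol; SMD raises it by 0.9 kcal/mol. In the conductor-like model the barrier comes out about the same in acetonitrile and in toluene: 0.5 kcal/mol apart. By charge is meant the IAO charge. The labelled atoms are C1, S2, C3, C6 and C7 of the ring as drawn, where C1-S2 and C7-S2 break, C1-C6 and C3-C7 rise to double bonds and C6-C3 drops to a single bond. At the transition state the labelled atoms bear 0.63 e less charge, signs aside, than at the reactant end of the path. Take 100 steps computed alike whose labelled atoms bear over 0.10 e less charge, signs aside, at the transition state: acetonitrile in the conductor-like model lowers the barrier in 31 of them, leaves it about the same in 36 and raises it in 33; this step is among the 33 with the higher barrier; in SMD acetonitrile raises this step's barrier. This step's gas-phase barrier is better taken from ωB97M-V/def2-TZVP, which on the same geometries gives 32.9 kcal/mol.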